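Notes to self on one step, as drawn: `CS(=O)(=O)[N:5]=[N+:6]=[N-:9].CC(=O)N[C:7](C)=[CH2:2]>>CC(=O)N[C@:7]1(C)[N:5](S(C)(=O)=O)[N:6]=[N:9][CH2:2]1`.

Bonds to make: N5-C7 forms and N9-C2 forms. Nothing is drawn as breaking outright, but C7-C2 drops to a single bond and N5-N6 drops to a single bond. Reading the ends off the drawing: N5 is the nitrogen carrying the methanesulfonyl group, N9 is the terminal nitrogen, C7 carries a methyl group and the amide nitrogen, and C2 is the methylene end. Once joined, N5, N6, N9, C2 and C7 make a ring of five atoms, and C7 is a stereocentre in the drawn product. As drawn, from left to right, this step is a 1,3-dipolar cycloaddition of an azide to an alkene.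

What I want pinned down for later is what "the barrier" of this one saddle point means. How high is it? Counted from where, and in which kind of energy? What happens to the number when only the method changes and the geometries stay put? What happens when a continuum medium is switched on?

What follows is electronic energy at ωB97M-V/def2-TZVP on geometries from B3LYP-D3(BJ)/def2-SVP in the gas phase, with each barrier counted from the complex of the two partners, wherever nothing else is named. For the saddle point of this step, the calculation finds a barrier that comes to 24.8 kcal/mol above the complex of the two partners, in electronic energy at ωB97M-V/def2-TZVP//B3LYP-D3(BJ)/def2-SVP in the gas phase.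

Now hold the structures fixed and swap only the method. The barrier in electronic energy above the complex of the two partners in the gas phase, always with the saddle point and the minima on both sides as optimised at B3LYP-D3(BJ)/def2-SVP, comes to 19.8 kcal/mol at B3LYP-D3(BJ)/def2-SVP, 22.1 kcal/mol at B3LYP-D3(BJ)/def2-TZVP, 21.8 kcal/mol at M06-2X/6-31G(d), 27.0 kcal/mol at M06-2X/def2-TZVP and 24.8 kcal/mol at ωB97M-V/def2-TZVP. Next, each shift against the level that made the geometries. For the first comparison, going from B3LYP-D3(BJ)/def2-SVP to B3LYP-D3(BJ)/def2-TZVP//B3LYP-D3(BJ)/def2-SVP, in electronic energy in the gas phase, raises the barrier, counted from the complex of the two partners, by 2.3 kcal/mol. For the second, going from B3LYP-D3(BJ)/def2-SVP to M06-2X/6-31G(d)//B3LYP-D3(BJ)/def2-SVP, in electronic energy in the gas phase, raises the barrier, counted from the complex of the two partners, by 2.0 kcal/mol. And for the third, going from B3LYP-D3(BJ)/def2-SVP to M06-2X/def2-TZVP//B3LYP-D3(BJ)/def2-SVP, in electronic energy in the gas phase, raises the barrier, counted from the complex of the two partners, by 7.2 kcal/mol.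

Last, the continuum media, two models for each of two solvents. Starting with one solvent, the barrier, counted from the complex of the two partners, falls by 2.5 kcal/mol on the way from the gas phase into a conductor-like polarizable continuum model of acetonitrile, at B3LYP-D3(BJ)/def2-SVP, in electronic energy. With its second model, the barrier, counted from the complex of the two partners, falls by 3.7 kcal/mol on the way from the gas phase into the SMD (solvation model based on density) continuum model of acetonitrile, at B3LYP-D3(BJ)/def2-SVP, in electronic energy. Over to the other solvent, the barrier, counted from the complex of the two partners, falls by 1.2 kcal/mol on the way from the gas phase into a conductor-like polarizable continuum model of toluene, at B3LYP-D3(BJ)/def2-SVP, in electronic energy. With its second model, the barrier, counted from the complex of the two partners, falls by 1.9 kcal/mol on the way from the gas phase into the SMD (solvation model based on density) continuum model of toluene, at B3LYP-D3(BJ)/def2-SVP, in electronic energy.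

Where does the step lead?

The path has a reaction energy of -16.2 kcal/mol between the minima at the two ends of the path, in electronic energy at ωB97M-V/def2-TZVP//B3LYP-D3(BJ)/def2-SVP in the gas phase.

The step shows a reaction energy of -10.9 kcal/mol between the minima at the two ends of the path, in electronic energy at B3LYP-D3(BJ)/def2-SVP in the gas phase.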